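`CC[C:7]#[N+:8][CH2-:5].N#CC[CH:1]=[CH2:2]>>CC[C:7]1=[N:8][CH2:5][C@H:1](CC#N)[CH2:2]1`

`[CH:7]#[N+:8][CH2-:5].N#CC[CH:1]=[CH2:2]>>N#CC[C@@H:1]1[CH2:5][N:8]=[CH:7][CH2:2]1`

The two reactions shown share their class: either one, taken from left to right as drawn, is a 1,3-dipolar cycloaddition of a nitrile ylide to an alkene.

The ethyl member and the hydrogen member start from the same alkene, which carries a cyanomethyl group on C1 and has a bare methylene at C2. Its partner on the left-hand side of each reaction is a nitrile ylide, a chain of three atoms, C7, N8 and C5, with a triple bond on the C7 side, a positive charge drawn on N8 and a negative one on the methylene carbon C5. On the right-hand side of each stands one neutral molecule, a five-membered ring made of C1, C2, C7, N8 and C5. Two bonds form, C7-C2 and C5-C1, and they close the ring. No bond is lost outright as drawn: C2-C1 drops to a single bond, and the carbon-nitrogen triple bond appears as a double bond in the ring. The one group that is changed sits on C7: an ethyl group in the ethyl member, a hydrogen in the hydrogen member. C7 is an atom whose bonds change, so the group stands directly on such an atom on both sides: at the end of the ylide on the left, and on the ring carbon double-bonded to nitrogen on the right.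

The four numbers rest on the structures optimised at B3LYP-D3(BJ)/def2-SVP; the reaction energies compared are electronic ones, for the gas phase; right-hand side less left-hand side, taken between the separate, relaxed molecules of the two sides: that is either member's reaction energy; lower means further towards the negative; at 1.0 kcal/mol or less apart, two reaction energies are too close to call.

At B3LYP/def2-SVP, -67.2 kcal/mol is computed as the reaction energy of the ethyl member, -65.6 kcal/mol as that of the hydrogen member, so that the ethyl member lies 1.6 kcal/mol lower.

The reaction energies at B3LYP-D3(BJ)/def2-SVP are -73.7 kcal/mol (the ethyl member) and -71.3 kcal/mol (the hydrogen member); the two differ by 2.4 kcal/mol, with the ethyl member the lower.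

On paper, the hydrogen member's reaction forwards and the ethyl member's backwards add up to an exchange, whose energy is the hydrogen member's reaction energy less the ethyl member's.

On going from B3LYP/def2-SVP to B3LYP-D3(BJ)/def2-SVP the reaction energy of the ethyl member shifts by -6.5 kcal/mol, the one of the hydrogen member by -5.7 kcal/mol: the difference goes from +1.6 kcal/mol to +2.4 kcal/mol, a change of 0.8 kcal/mol.

For 328 counted pairs from 315 reactions of the class, 0.7 kcal/mol is the median size of a difference's change, 7.4 kcal/mol that of a reaction energy's shift; in eight pairs out of ten the change is 1.3 kcal/mol or less; a lower member is named at B3LYP/def2-SVP in 192 pairs; at B3LYP-D3(BJ)/def2-SVP that member stays lower in 170, gives way in 2, and the call is too close in 20; the pairs counted for the class include this pair.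

Given a further pair from this class, estimate the difference at B3LYP-D3(BJ)/def2-SVP by the one at B3LYP/def2-SVP; eight times out of ten the two lie within 1.3 kcal/mol; the ranking is kept in 170 of 192 ranked pairs; one reaction energy alone shifts by 7.4 kcal/mol in the median, at least double the 0.7 kcal/mol of a difference; what is measured is the change of level, not the error of either level.

In this pair the difference changes by 0.8 kcal/mol, within the rule's 1.3 kcal/mol; the ethyl member stays the lower member, at B3LYP/def2-SVP and at B3LYP-D3(BJ)/def2-SVP.

How often such an estimate holds was counted on some computed cases of the class; for further cases it may hold less often.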